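What happens, bond by bond, in the step `Fc1ccc([C:5]#[N+:3][O-:4])cc1.C[C:8]#[C:6]CO>>C[c:8]1[o:4][n:3][c:5](-c2ccc(F)cc2)[c:6]1CO`?

In the nitrile oxide, C5 carries a para-fluorophenyl ring and is triply bonded to N3. N3 bears a formal positive charge and is singly bonded to O4, which bears a formal negative charge. In the alkyne, the triple bond C6-C8 has a hydroxymethyl group on C6 and a methyl group on C8, and neither of these two carbons carries a hydrogen. The step drawn here, read from left to right, is a 1,3-dipolar cycloaddition of a nitrile oxide to an alkyne.

Two bonds form. The new bond C5-C6 joins the carbon bearing the para-fluorophenyl ring to the carbon bearing the hydroxymethyl group. The new bond O4-C8 joins the oxygen of the nitrile oxide to the carbon bearing the methyl group. The chain C5, N3, O4 thus takes up the unit C6, C8 at both of its ends. At the saddle point the reacting atoms form a ring of five atoms. C5-N3 drops to a double bond, and C6-C8 drops to a double bond. The fluorine and the hydroxyl group stand away from every bond that changes, and both are drawn unchanged on the two sides of the reaction.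

The product holds one new ring of five atoms, running O4, N3, C5, C6, C8 and back to O4, and the formal charges of the reactant are gone from it. In that ring C5 bears the para-fluorophenyl ring, C6 the hydroxymethyl group and C8 the methyl group.

Barriers from the separated molecules, in electronic energy, in the gas phase, on geometries optimised at B3LYP-D3(BJ)/def2-SVP. This step's barrier is 11.1 kcal/mol at B3LYP-D3(BJ)/def2-SVP and 14.8 kcal/mol at ωB97M-V/def2-TZVP: it moves by +3.7 kcal/mol. For that change the class's median is +4.4 kcal/mol over 107 steps computed alike; eight of ten lie between +3.4 kcal/mol and +6.1 kcal/mol; this step lies inside that span. The barrier at B3LYP-D3(BJ)/def2-SVP with the class's median added came within 1.7 kcal/mol of the barrier at ωB97M-V/def2-TZVP in eight of ten or more of these steps: allow for as much on a next step of the class. For this step too the sum came within the allowance: 15.5 kcal/mol, 0.7 kcal/mol from its barrier at ωB97M-V/def2-TZVP.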